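I start with what is drawn. The reactant is `C=C/[C:8](C)=[N:2]\[CH:3](N)[OH:5]`. C8 carries a methyl group and a vinyl group, and it is double-bonded to N2. N2 is singly bonded to C3. C3 bears a hydrogen, an amino group and the hydroxyl oxygen O5. The hydroxyl group sits three bonds away from C8, with N2 and C3 between them.

Now the product, `C=C[C:8](C)(/[N:2]=[CH:3]/N)[OH:5]`. O5 still has its hydrogen, but it is now attached to C8. C3 keeps its hydrogen and its amino group. I go through the bonds one by one. C8-O5 forms. C3-O5 breaks. C8-N2 drops to a single bond. C3-N2 rises to a double bond. The hydroxyl group as a whole moves from one carbon neighbour of N2 to the other, and the double bond to nitrogen changes sides. The vinyl and methyl groups on C8 are untouched.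

What does the saddle point look like? The reacting atoms are C8, N2, C3 and O5. At the saddle point they form a ring of four atoms.

The saddle point and the minima on both sides of it were optimised at B3LYP-D3(BJ)/def2-SVP. Every other level is a single point on those structures. My questions are plain. How high is the barrier at the geometry's own level? What does each of the other levels give for it? What does each give for the reaction energy?

I need a convention for the energies. Throughout, energies are given in electronic energy at B3LYP-D3(BJ)/def2-SVP in the gas phase, unless something else is named, and a barrier is counted from the minimum at the reactant end of the path.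

The barriers come next. For this hydroxyl shift, keeping the structures of the saddle point and of the minima on both sides as B3LYP-D3(BJ)/def2-SVP gave them, the barrier in electronic energy above the minimum at the reactant end of the path in the gas phase is 46.5 kcal/mol at B3LYP-D3(BJ)/def2-SVP, 47.8 kcal/mol at B3LYP/def2-SVP, 52.3 kcal/mol at M06-2X/def2-TZVP and 48.0 kcal/mol at ωB97M-V/def2-TZVP.

Now the reaction energies, level by level. I begin with the geometry's own level and find a -7.6 kcal/mol reaction energy in electronic energy between the minima at the two ends of the path at B3LYP-D3(BJ)/def2-SVP in the gas phase. The second level in my order returns a -7.4 kcal/mol reaction energy in electronic energy between the minima at the two ends of the path at B3LYP/def2-SVP//B3LYP-D3(BJ)/def2-SVP in the gas phase. The third level yields a -6.9 kcal/mol reaction energy in electronic energy between the minima at the two ends of the path at M06-2X/def2-TZVP//B3LYP-D3(BJ)/def2-SVP in the gas phase. The fourth level has a -6.9 kcal/mol reaction energy in electronic energy between the minima at the two ends of the path at ωB97M-V/def2-TZVP//B3LYP-D3(BJ)/def2-SVP in the gas phase.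

What remains is each shift of the barrier against the geometry's own level, in the same order. I take them one at a time. Going from B3LYP-D3(BJ)/def2-SVP to B3LYP/def2-SVP//B3LYP-D3(BJ)/def2-SVP, in electronic energy in the gas phase, raises the barrier, counted from the minimum at the reactant end of the path, by 1.2 kcal/mol. Going from B3LYP-D3(BJ)/def2-SVP to M06-2X/def2-TZVP//B3LYP-D3(BJ)/def2-SVP, in electronic energy in the gas phase, raises the barrier, counted from the minimum at the reactant end of the path, by 5.8 kcal/mol. Going from B3LYP-D3(BJ)/def2-SVP to ωB97M-V/def2-TZVP//B3LYP-D3(BJ)/def2-SVP, in electronic energy in the gas phase, raises the barrier, counted from the minimum at the reactant end of the path, by 1.4 kcal/mol.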